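A benzyl group carrying a bromine para to its methylene sits on the sulfur, and a silicon with two hydrogens of its own sits next to that sulfur, as the reaction shows: `Brc1ccc(C[S@@H+:8][SiH2-:3])cc1>>Brc1ccc(C[S:8][SiH3:3])cc1`. The step drawn here, read from left to right, is a shift of a hydrogen from sulfur to silicon in the Lewis adduct of a silylene with a single thiol molecule, the second half of the insertion into the S-H bond, computed in the gas phase. In the reactant, S8 has three partners: the methylene carbon, Si3 and H8. It bears a formal positive charge. Si3 also has three partners, S8 and its two hydrogens, and it bears a formal negative charge, with a lone pair as drawn. The S8-H8 bond breaks and the Si3-H8 bond forms: H8 passes from S8 to Si3. In the product, S8 has two partners, the methylene carbon and Si3, and Si3 has four: S8 and three hydrogens, the former H8 among them. Both formal charges are gone, and the product is a neutral sulfide with a silyl group on the sulfur. Every barrier here is an electronic energy at B3LYP-D3(BJ)/def2-SVP; the zero of every barrier is the reactant at its lowest located minimum; the structures are the gas-phase ones throughout, and a solvent model is laid on them in single-point calculations. For this step the calculation gives a barrier of 15.8 kcal/mol in the gas phase and of 18.0 kcal/mol in a conductor-like polarizable continuum model of toluene: the change of medium shifts the barrier by +2.2 kcal/mol. Looking at all 141 counted steps of this class, the median shift of the barrier is +2.0 kcal/mol; eight of ten lie between +1.5 kcal/mol and +2.4 kcal/mol; this step belongs to those counted and lies within that span. Where a further step of this class comes in, the barrier in the gas phase plus 2.0 kcal/mol serves as the estimate of the one in the conductor-like model of toluene; that estimate has a margin of 0.5 kcal/mol (so far does the span reach from its median); the margin is as wide as the shift scatters in the class and says nothing of a model's accuracy. Carried out on this step, the rule gives 15.8 kcal/mol plus 2.0 kcal/mol, that is 17.8 kcal/mol; computed in the conductor-like model of toluene, the barrier is 18.0 kcal/mol; the two lie 0.2 kcal/mol apart, inside the margin; without the 2.0 kcal/mol of the rule the gap is 2.2 kcal/mol.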